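`C/[C:8](CC#N)=[S+:9]\[O-:6].C[C:5]#[C:4]Br>>C[C@@:8]1(CC#N)[S:9][O:6][C:5](C)=[C:4]1Br`

`C/[C:8](c1c(F)c(F)c(F)c(F)c1F)=[S+:9]\[O-:6].C[C:5]#[C:4]Br>>C[C@@:8]1(c2c(F)c(F)c(F)c(F)c2F)[S:9][O:6][C:5](C)=[C:4]1Br`

The two reactions drawn here belong to one class: read from left to right, each is a 1,3-dipolar cycloaddition of a sulfine (a thiocarbonyl oxide) to an alkyne.

The cyanomethyl member and the pentafluorophenyl member share the same alkyne and the same reacting core. The alkyne has a triple bond between C4 and C5, with a bromine on C4 and a methyl group on C5. In each sulfine, carbon C8 is double-bonded to sulfur S9, and S9 carries oxygen O6. As drawn, S9 has a formal positive charge and O6 a formal negative one. C8 bears a methyl group in both members.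

Two bonds form: C8-C4 and O6-C5. No bond breaks. In the same step, C8-S9 drops to a single bond and C4-C5 drops to a double bond.

The one group that is changed sits on C8, an atom that gains a bond. In the cyanomethyl member it is a methylene joined to C8 and carrying a cyano group. In the pentafluorophenyl member it is a six-membered carbon ring joined to C8 through one ring carbon, with fluorine on each of the other five.

Each product is a five-membered ring of C8, S9, O6, C5 and C4, and it carries no formal charges. The bromine stays on C4 and the methyl group on C5, on either end of the ring's double bond. C8 is a saturated ring carbon, drawn with one configuration, and it holds its methyl group and the changed group.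

The barriers are told in electronic energy, all of them at B3LYP-D3(BJ)/def2-SVP; the zero of both barriers is the separated molecules; the energies in both media rest on the geometries optimised in the gas phase; two barriers that lie 1.0 kcal/mol or less apart count as too close to call.

In the gas phase the barrier is 12.3 kcal/mol for the cyanomethyl member and 11.8 kcal/mol for the pentafluorophenyl member: 0.5 kcal/mol apart, and so too close to call.

In a conductor-like polarizable continuum model of acetonitrile, the cyanomethyl member has a barrier of 16.0 kcal/mol and the pentafluorophenyl member one of 14.9 kcal/mol: the two lie 1.1 kcal/mol apart, and the pentafluorophenyl member has the lower barrier.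

Between the gas phase and the conductor-like model of acetonitrile the two barriers move by +3.7 kcal/mol (the cyanomethyl member) and +3.1 kcal/mol (the pentafluorophenyl member); with its sign, as the pentafluorophenyl member's barrier less the cyanomethyl member's, the gap reads -0.5 kcal/mol and then -1.1 kcal/mol: a move of 0.6 kcal/mol.

Over 562 counted pairs, made of 457 reactions of this class, by size, the median move is 3.0 kcal/mol for a barrier and 0.4 kcal/mol for a gap, and eight gaps of ten move by 1.0 kcal/mol or less; among the 276 pairs with a called gap in the gas phase the order is the same in the conductor-like model of acetonitrile for 221, the other way round for 1 and too close to call for 54; this pair is one of those counted.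

Should a further pair of this class come up, the gap in the gas phase stands for the gap in the conductor-like model of acetonitrile, give or take 1.0 kcal/mol in eight cases of ten; the barriers themselves move at least twice as far: 3.0 kcal/mol in the median against 0.4 kcal/mol; these numbers leave aside how near the continuum model comes to the truth.

This pair's own move of the gap, 0.6 kcal/mol, lies within the 1.0 kcal/mol of eight in ten; and an order that cannot be called in the gas phase is called in the conductor-like model of acetonitrile: the lower barrier is the pentafluorophenyl member's.

How often such an estimate holds was counted on some computed cases of the class; for further cases it may hold less often.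

A basis as small as def2-SVP describes oxidised sulfur poorly. With the geometries unchanged, a better level, ωB97M-V/def2-TZVP, gives gas-phase barriers of 22.1 kcal/mol for the cyanomethyl member and 21.8 kcal/mol for the pentafluorophenyl member.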